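Note to self, reading the groups off the drawing of `C/[N:3]=[C:9](C1OCCO1)/[CH:2]=[C:4](/C)[O:6][C:1](C)=O>>C[N:3](/[C:9](C1OCCO1)=[CH:2]\[C:4](C)=[O:6])[C:1](C)=O`: N3 carries a methyl group, C9 carries an acetal substituent, C2 carries one hydrogen, C4 carries a methyl group, and O6 carries an acetyl group whose carbonyl carbon is C1.

The step drawn here, read from left to right, is a 1,5-shift of an acyl group from oxygen to nitrogen.

The acetal substituent is a five-membered ring of two oxygens and three carbons, joined to the rest of the molecule through the carbon between its two oxygens. The reactant has its atoms strung along one chain. N3 is an imine nitrogen, double-bonded to C9. C9 is single-bonded to C2, and C2 is double-bonded to C4, so double and single bonds alternate from N3 to C4. C4 is an enol carbon and holds O6, and O6 is single-bonded to C1, so this end of the molecule is an enol acetate. C1 has its own methyl group and its own carbonyl oxygen. No atom carries a formal charge on either side of the arrow.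

One bond forms and one breaks, both at C1: N3-C1 is the new bond, and O6-C1 breaks. The four bonds of the chain between N3 and O6 each change order: N3-C9 drops to a single bond, C9-C2 rises to a double bond, C2-C4 drops to a single bond, and C4-O6 rises to a double bond. The methyl groups, the hydrogen on C2 and the acetal ring stay as drawn.

The product, `C[C:4](=[O:6])/[CH:2]=[C:9](/C1OCCO1)[N:3](C)[C:1](C)=O`, is new in two places: N3 is now an amide nitrogen bearing the acetyl group, and O6 is now the oxygen of a methyl ketone at C4.

Both barriers count from the reactant at its lowest located minimum, at B3LYP-D3(BJ)/def2-SVP, with geometries and harmonic frequencies of that level, as an ideal gas at 298.15 K and 1 atm; in this class one molecule passes through the saddle point.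

From electronic to Gibbs free energy a barrier adds three changes: zero-point energy, thermal enthalpy, and entropy times minus the temperature.

6.9 kcal/mol in electronic energy, 8.2 kcal/mol in free energy: a correction of +1.3 kcal/mol.

By itself the entropy term is +2.0 kcal/mol: on one molecule's way to the saddle point, translation and nearly all rotation stay as they were.

In the 96 reactions counted for this class the median correction is +2.0 kcal/mol, four in five from +1.2 kcal/mol to +2.5 kcal/mol; here it lies inside that range.

Among these reactions a correction of +2.0 kcal/mol brought the electronic barrier to the one in free energy, within a margin of 0.8 kcal/mol, in at least four cases in five.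

Here: 6.9 kcal/mol plus 2.0 kcal/mol makes 8.9 kcal/mol, against 8.2 kcal/mol computed: 0.7 kcal/mol apart, inside the margin.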